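The bonds to find in `C/[CH:4]=[CH:7]/[CH2:2][O:1]/[CH:5]=[CH:8]/c1ccc(Br)cc1>>C[C@H:4]([CH:7]=[CH2:2])[C@@H:8](c1ccc(Br)cc1)[CH:5]=[O:1]` are C8-C4, which forms, and O1-C2, which breaks. Now read along the chain of atoms between them. C4 carries the methyl group and is double-bonded to C7. C7 is joined to C2, the methylene carbon on O1. O1 is joined to C5, and C5 is double-bonded to C8, which carries the bromophenyl ring.

What else does the drawing demand of you? C5-O1 rises to a double bond, and C2-C7 rises to a double bond. C8-C5 drops to a single bond, and C7-C4 drops to a single bond. The product as drawn has an aldehyde group at C5 and a vinyl group on C4, and both C4 and C8 are stereocentres.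

As drawn, from left to right, this step is a Claisen-type [3,3]-sigmatropic rearrangement of an allyl vinyl or allyl aryl ether, sulfide or amine.

At the saddle point the reacting atoms form a ring of six atoms, and these lie roughly as in the boat form of cyclohexane.

So what do you want to know? How high is the barrier of this step? And when you say "the barrier", which one do you mean, given that a single saddle point can be quoted as several numbers, all of them correct?

Let us begin with the convention for what comes next: the setting, unless another is named: electronic energy, ωB97M-V/def2-TZVP//B3LYP-D3(BJ)/def2-SVP, the gas phase; a barrier is measured from the reactant at its lowest located minimum. On that footing the calculation places the saddle point at a 34.0 kcal/mol barrier above the reactant at its lowest located minimum, in electronic energy at ωB97M-V/def2-TZVP//B3LYP-D3(BJ)/def2-SVP in the gas phase.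

Take that as the start of a ladder, and walk along it one kind of energy at a time. Count the zero-point energy in, and the step stands at a 32.1 kcal/mol barrier above the reactant at its lowest located minimum, in electronic energy with zero-point energy at ωB97M-V/def2-TZVP//B3LYP-D3(BJ)/def2-SVP in the gas phase.

The next rung is enthalpy. The enthalpy of activation is the difference in enthalpy between the transition state and the reactant, which is the electronic energy gap corrected for zero-point and thermal motion. For this rearrangement you get a 31.8 kcal/mol barrier above the reactant at its lowest located minimum, in enthalpy at ωB97M-V/def2-TZVP//B3LYP-D3(BJ)/def2-SVP in the gas phase.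

Then comes free energy, and here you meet a 33.7 kcal/mol barrier above the reactant at its lowest located minimum, in free energy (harmonic, 1 atm) at ωB97M-V/def2-TZVP//B3LYP-D3(BJ)/def2-SVP in the gas phase. You can also state the change in one move, and note the level named in it: going from electronic energy to free energy (harmonic, 1 atm) at B3LYP-D3(BJ)/def2-SVP in the gas phase moves the barrier, counted from the reactant at its lowest located minimum, by 0.3 kcal/mol, which counts as about the same.

What about the low modes? Their other treatment gives a 32.9 kcal/mol barrier above the reactant at its lowest located minimum, in free energy (low modes after Grimme, 1 atm) at ωB97M-V/def2-TZVP//B3LYP-D3(BJ)/def2-SVP in the gas phase.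

And what does the standard state do? Switch it, and the harmonic treatment gives a 33.7 kcal/mol barrier above the reactant at its lowest located minimum, in free energy (harmonic, 1 M) at ωB97M-V/def2-TZVP//B3LYP-D3(BJ)/def2-SVP in the gas phase. The treatment of the low modes after Grimme then gives a 32.9 kcal/mol barrier above the reactant at its lowest located minimum, in free energy (low modes after Grimme, 1 M) at ωB97M-V/def2-TZVP//B3LYP-D3(BJ)/def2-SVP in the gas phase.

Where does the step lead? The path has a reaction energy of -9.7 kcal/mol between the minima at the two ends of the path, in electronic energy at B3LYP-D3(BJ)/def2-SVP in the gas phase. The step has a reaction energy of -12.8 kcal/mol between the minima at the two ends of the path, in electronic energy at ωB97M-V/def2-TZVP//B3LYP-D3(BJ)/def2-SVP in the gas phase.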